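Let us start with what the drawing gives us, with the fluoro reaction on the board: `F/[CH:5]=[CH:8]/[CH:2]=[CH2:9].CC(=O)OC[CH:4]=[O:7]>>CC(=O)OC[C@H:4]1[CH2:9][CH:2]=[CH:8][C@@H:5](F)[O:7]1`. The hydrogen member uses the diene `[CH2:9]=[CH:2][CH:8]=[CH2:5]` with the same aldehyde, `CC(=O)OC[CH:4]=[O:7]`. On C5 we see fluorine, and in the hydrogen member a hydrogen stands in its place. C5 is a diene terminus that gains a new bond to O7: the change sits directly on a reacting atom. At the opposite terminus, C9 carries only hydrogens, and C9-C4 forms there. C4 is the aldehyde carbon, and it carries the acetoxymethyl group. Two bonds form, C9-C4 and C5-O7, and the product is a six-membered ring.

What might we make of this from the structures alone? The forecaster reasoned that the acetoxymethyl group would make the carbonyl the electron-poor partner. It reasoned that C9-C4 would form ahead of C5-O7 and leave cationic character on C5. The forecaster argued that fluorine would pull through the sigma bond, but that its lone pair would give back more to that carbon. It thought the arriving oxygen and the fluorine on one carbon would be a stabilizing pair. It reasoned that the lone pair would also raise the diene's occupied orbital and put its largest coefficient at C9. The forecaster concluded that the fluoro member would have the lower barrier, and it guessed a size for the gap.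

The setting, unless another is named: electronic energy, ωB97M-V/def2-TZVP//B3LYP-D3(BJ)/def2-SVP, the gas phase, with a barrier measured from the separated molecules. On the direction, the blind forecast that the fluoro member would have the lower barrier holds: the barrier in electronic energy above the separated molecules at ωB97M-V/def2-TZVP//B3LYP-D3(BJ)/def2-SVP in the gas phase for the fluoro member, 19.8 kcal/mol, is lower than that for the hydrogen member, 23.5 kcal/mol. The blind forecast of 1.5 kcal/mol for the gap by which the fluoro member would lie below the other, both barriers taken in electronic energy above the separated molecules at ωB97M-V/def2-TZVP//B3LYP-D3(BJ)/def2-SVP in the gas phase, came out 2.2 kcal/mol too small. Set side by side, the barrier in electronic energy above the separated molecules at ωB97M-V/def2-TZVP//B3LYP-D3(BJ)/def2-SVP in the gas phase of the fluoro member lies 3.7 kcal/mol below that of the hydrogen member.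

Now we turn to the transition states themselves. The bond to ask about is C5-O7, on the carbon that holds the fluorine. We need one convention on the board: the bond orders are of Wiberg's kind, in the IAO basis and the charges are IAO charges, at B3LYP-D3(BJ)/def2-SVP. At the transition state of the fluoro member, C5-O7 is less advanced than C9-C4. How evenly do the two forming bonds change? The synchronicity at the transition state of the hydrogen member, 0.85, is larger than that at the transition state of the fluoro member, 0.77. Next comes the atom that carries the change: the charge on C5 at the transition state of the hydrogen member, -0.13 e, is more negative than that at the transition state of the fluoro member, 0.29 e. At O7 we find -0.45 e on O7 at the transition state of the hydrogen member and -0.47 e on O7 at the transition state of the fluoro member. What about the remaining measures of progress and charge? The two members are about the same in the mean share of their change in bond order that the two forming bonds have made, the charge on C9 and the charge on C4, all at the transition state.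

Where does the step end? The reaction energy in electronic energy between the separate, relaxed molecules of the two sides at ωB97M-V/def2-TZVP//B3LYP-D3(BJ)/def2-SVP in the gas phase for the hydrogen member, -27.8 kcal/mol, is higher than that for the fluoro member, -36.6 kcal/mol. A second pair of barriers closes the board: the barrier in electronic energy above the separated molecules at B3LYP-D3(BJ)/def2-SVP in the gas phase for the hydrogen member, 17.4 kcal/mol, is higher than that for the fluoro member, 14.0 kcal/mol.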